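Look first at what sits on the reacting atoms. The diene `[CH2:3]=[CH:7]/[CH:6]=[CH:9]/Cl` carries a chlorine on its end carbon C9, while the other end, C3, is a plain methylene end. In the lactone `O=C1[CH:8]=[CH:2]CO1` the double bond C8-C2 lies inside a five-membered ring: C8 is joined to the carbonyl carbon, C2 to the methylene group next to the ring oxygen.

What must happen? C3-C8 forms and C9-C2 forms. C7-C6 rises to a double bond. C3-C7 drops to a single bond, C6-C9 drops to a single bond, and C8-C2 drops to a single bond. At the endo transition state the reacting atoms form a ring of six atoms. The product is `O=C1OC[C@H]2[C@@H](Cl)C=CC[C@@H]12`.

How high would you put the barrier from the drawing alone? The forecaster reasoned that the carbonyl group next to the double bond should help the lactone take up the diene. It thought that substituents on both alkene carbons would make the approach harder. The forecaster judged that the chlorine should polarize the diene only mildly. For the reaction energy it reasoned that turning two pi bonds into two sigma bonds should release much energy, and that the fusion to the lactone ring would trim the gain.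

Before any energy you need the convention: barriers are counted from the separated molecules; unless something else is named they are given in electronic energy, in the gas phase, at ωB97M-V/def2-TZVP//B3LYP-D3(BJ)/def2-SVP. For this saddle point the calculation finds a barrier in electronic energy above the separated molecules at ωB97M-V/def2-TZVP//B3LYP-D3(BJ)/def2-SVP in the gas phase that comes to 19.0 kcal/mol. The blind forecast of 20.0 kcal/mol for the barrier in electronic energy above the separated molecules at ωB97M-V/def2-TZVP//B3LYP-D3(BJ)/def2-SVP in the gas phase came out 1.0 kcal/mol too high, which counts as a hit. On the energy of the whole reaction, the blind forecast of -34.0 kcal/mol for the reaction energy in electronic energy between the separate, relaxed molecules of the two sides at ωB97M-V/def2-TZVP//B3LYP-D3(BJ)/def2-SVP in the gas phase came out 7.9 kcal/mol too high.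

From where else can you count? The two partners form a complex, and from that zero you get a barrier in electronic energy above the complex of the two partners at ωB97M-V/def2-TZVP//B3LYP-D3(BJ)/def2-SVP in the gas phase that comes to 21.7 kcal/mol.

What do other levels give on the same geometries? Side by side, with the saddle point and the minima on both sides kept as optimised at B3LYP-D3(BJ)/def2-SVP, the barrier in electronic energy above the separated molecules in the gas phase comes to 12.1 kcal/mol at B3LYP-D3(BJ)/def2-SVP, 14.6 kcal/mol at M06-2X/6-31G(d), 18.3 kcal/mol at M06-2X/def2-TZVP, 10.6 kcal/mol at PBE0-D3(BJ)/def2-SVP and 19.0 kcal/mol at ωB97M-V/def2-TZVP. Take the shifts one at a time: set against B3LYP-D3(BJ)/def2-SVP, PBE0-D3(BJ)/def2-SVP//B3LYP-D3(BJ)/def2-SVP lowers the barrier, counted from the separated molecules, by 1.6 kcal/mol, both in electronic energy in the gas phase. Next, set against B3LYP-D3(BJ)/def2-SVP, M06-2X/6-31G(d)//B3LYP-D3(BJ)/def2-SVP raises the barrier, counted from the separated molecules, by 2.5 kcal/mol, both in electronic energy in the gas phase. Finally, set against B3LYP-D3(BJ)/def2-SVP, M06-2X/def2-TZVP//B3LYP-D3(BJ)/def2-SVP raises the barrier, counted from the separated molecules, by 6.2 kcal/mol, both in electronic energy in the gas phase.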